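Start with what sits where. In the azide `[N-:4]=[N+:9]=[N:8]c1ccc(Cl)cc1`, a phenyl ring with a chlorine para to the azide group hangs on N8; N9 is the middle nitrogen, drawn with a positive formal charge, and N4 is the terminal nitrogen, drawn with a negative one. In the alkyne `C[C:7]#[C:2]CCC`, C7 and C2 share the triple bond, C7 carries a methyl group and C2 carries a straight propyl chain, so neither alkyne carbon bears a hydrogen. That gives a one-carbon group on one end and a three-carbon chain on the other. The aryl group on N8 is the only ring in the two starting molecules.

The full change as drawn is `Clc1ccc([N:8]=[N+:9]=[N-:4])cc1.CCC[C:2]#[C:7]C>>CCC[c:2]1[n:4][n:9][n:8](-c2ccc(Cl)cc2)[c:7]1C`. The step drawn here, read from left to right, is a 1,3-dipolar cycloaddition of an azide to an alkyne.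

The product `CCC[c:2]1[n:4][n:9][n:8](-c2ccc(Cl)cc2)[c:7]1C` holds a five-membered ring with three nitrogens in a row and two carbons, and it is drawn with no formal charges. On the drawing, N8-C7 forms and N4-C2 forms, and those are the two new bonds. That places the methyl carbon next to the nitrogen with the aryl group, and the propyl-bearing carbon next to N4. The chlorine stays on its ring throughout, with its bond untouched in the drawing.

Now for numbers. Before any energy comes up, the ground rules: here the level is B3LYP-D3(BJ)/def2-SVP in the gas phase, energies are told in electronic energy and a barrier is measured from the complex of the two partners, save where something else is named. Bond orders are Wiberg bond orders in the IAO basis.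

Along the path, the first thing to place is the top of the climb. Where does the transition state lie? The transition state comes at 28% of the stretch of the path in which the bonds change. How do N8-C7 and N4-C2 stand at that point? 28% of the way along the stretch of the path in which the bonds change, the electronic energy at B3LYP-D3(BJ)/def2-SVP in the gas phase lies 22.1 kcal/mol above the complex of the two partners; N8-C7 measures 2.31 Å (bond order 0.23), N4-C2 measures 2.09 Å (0.33).

How high is the barrier from the complex? The calculation gives a barrier that comes to 22.1 kcal/mol in electronic energy above the complex of the two partners at B3LYP-D3(BJ)/def2-SVP in the gas phase. Beside it stands a barrier that comes to 26.4 kcal/mol in electronic energy above the complex of the two partners at ωB97M-V/def2-TZVP//B3LYP-D3(BJ)/def2-SVP in the gas phase.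

Is this transition state early or late? Early or late is judged here by the bond orders: on average the two forming bonds have come 22% of their way at the transition state (early under 40%, late over 60%), which makes it early; the place on the way, in per cent of the stretch, is a second measure. Along the path the bonds change in one stage.

How do N8-C7 and N4-C2 stand near the close of the stretch in which the bonds change? 99% of the way along the stretch of the path in which the bonds change, the electronic energy at B3LYP-D3(BJ)/def2-SVP in the gas phase lies 38.2 kcal/mol below the complex of the two partners; N8-C7 measures 1.46 Å (bond order 1.14), N4-C2 measures 1.39 Å (1.26). The point at 99% of that stretch is not the path's end: its energy stands 23.1 kcal/mol above the minimum at the product end of the path. In the calculation the step comes with a -61.3 kcal/mol reaction energy in electronic energy between the minima at the two ends of the path at B3LYP-D3(BJ)/def2-SVP in the gas phase.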